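`O=[C:2]1[O:1][C@@H:5]2[CH:10]=[CH:7][C@@:3]1(C(F)(F)F)[CH:9]=[C:8]2c1ccco1`

The bonds to look at are C3-C2 and C5-O1, in this reaction: `O=[C:2]1[O:1][C@@H:5]2[CH:10]=[CH:7][C@@:3]1(C(F)(F)F)[CH:9]=[C:8]2c1ccco1>>O=[C:2]=[O:1].FC(F)(F)[c:3]1[cH:7][cH:10][cH:5][c:8](-c2ccco2)[cH:9]1`. The step drawn here, read from left to right, is a retro-Diels-Alder loss of carbon dioxide from the bicyclic adduct of a 2-pyrone and an alkyne. The reactant, `O=[C:2]1[O:1][C@@H:5]2[CH:10]=[CH:7][C@@:3]1(C(F)(F)F)[CH:9]=[C:8]2c1ccco1`, is a bicyclic ester in which three two-atom bridges join the bridgehead carbons C3 and C5. One bridge is the ester unit: C2 is bonded to C3 and carries the carbonyl oxygen, and O1 links C2 to C5. The second bridge is the double bond C7-C10, with C7 on C3 and C10 on C5. The third is the double bond C9-C8, with C9 on C3 and C8 on C5. C3 carries the trifluoromethyl group and C5 carries a hydrogen. C8 carries a furan ring, attached through the furan carbon next to the ring oxygen. The product side has two molecules. One is carbon dioxide, `O=[C:2]=[O:1]`, made up of C2, O1 and the former carbonyl oxygen. The other is `FC(F)(F)[c:3]1[cH:7][cH:10][cH:5][c:8](-c2ccco2)[cH:9]1`, a benzene ring built from C3, C7, C10, C5, C8 and C9. Two bonds break, C3-C2 and C5-O1, and no new bond joins atoms that stand apart in the reactant. O1-C2 rises to a double bond. C3-C7, C3-C9, C10-C5 and C5-C8, drawn single in the reactant, gain double-bond character in the benzene ring. C7-C10 and C9-C8, drawn double in the reactant, are benzene ring bonds in the product. There, C3 and C8 are the two substituted ring carbons, with C9 between them. Reaction energies are differences between the separate, relaxed molecules of the two sides; the two levels differ in how the energy is computed, not in the structures: the geometries are those of B3LYP-D3(BJ)/def2-SVP; electronic energies in the gas phase are used throughout. At B3LYP-D3(BJ)/def2-SVP this step's reaction energy is -49.0 kcal/mol; at ωB97M-V/def2-TZVP it is -45.9 kcal/mol; that is a shift of +3.1 kcal/mol. Within the class, over 367 counted steps, the shift has its median at +3.6 kcal/mol; +3.0 kcal/mol to +4.4 kcal/mol holds eight of ten; among those counted, this step lies inside that span. With a further step of this class in hand, add 3.6 kcal/mol to the value at B3LYP-D3(BJ)/def2-SVP, and the result estimates that step's reaction energy at ωB97M-V/def2-TZVP; 0.8 kcal/mol is the margin, as far as that span reaches from the median; what the margin covers is the shift's spread among the counted steps, not the error of either level. For this step the rule yields -49.0 kcal/mol plus 3.6 kcal/mol, that is -45.4 kcal/mol; at ωB97M-V/def2-TZVP the calculation gives -45.9 kcal/mol; the difference, 0.5 kcal/mol, is inside the margin.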